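`F[C:3]1=[CH:1][CH:6]=[CH:8][C@H:2]1[SiH3:7]>>F[C:3]1([SiH3:7])[CH:1]=[CH:6][CH:8]=[CH:2]1`

`CCC(=O)[C:3]1=[CH:1][CH:6]=[CH:8][C@H:2]1[SiH3:7]>>CCC(=O)[C:3]1([SiH3:7])[CH:1]=[CH:6][CH:8]=[CH:2]1`

One class holds both reactions shown: taken from left to right as drawn, either one is a [1,5]-sigmatropic shift of a silyl group around a cyclopentadiene ring.

Both members share one frame: a five-membered carbon ring, its atoms in the sequence C1, C6, C8, C2, C3, and one silyl group, whose silicon is Si7. The left-hand side of each reaction is a cyclopentadiene with Si7 on C2, the ring's saturated carbon, which also bears a hydrogen. The right-hand side is a cyclopentadiene with Si7 on C3, now the ring's saturated carbon. The right-hand side has the new bond Si7-C3, and Si7-C2 is lost. C1-C6 and C2-C8 each rise to a double bond; C3-C1 and C6-C8 each drop to a single bond. The one group changed from member to member is the substituent on C3: a fluorine atom in the fluoro member, a propanoyl group bound through its carbonyl carbon in the propanoyl member. On either side of the reaction this group sits on an atom whose bonds change. On the left-hand side that atom is a doubly bonded ring carbon next to C2, the carbon bearing Si7. On the right-hand side the group shares C3 with Si7.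

The four numbers rest on the structures optimised at B3LYP-D3(BJ)/def2-SVP, on which the harmonic frequencies are computed at the same level; which member has the lower, that is the more negative, reaction energy is said only for differences above 1.0 kcal/mol; the four reaction energies are computed at B3LYP-D3(BJ)/def2-SVP for the gas phase; right-hand side less left-hand side, taken between the reactant and the product, each at its lowest located minimum: that is either member's reaction energy; free energy is meant at 298.15 K, with each molecule as an ideal gas at 1 atm.

In electronic energy the fluoro member shows a reaction energy of 9.3 kcal/mol, the propanoyl member one of 6.5 kcal/mol: the propanoyl member is lower in reaction energy by 2.8 kcal/mol.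

The reaction energies in free energy are 9.3 kcal/mol (the fluoro member) and 6.7 kcal/mol (the propanoyl member); the difference comes to 2.6 kcal/mol, and the lower value belongs to the propanoyl member.

On paper, the propanoyl member's reaction forwards and the fluoro member's backwards add up to an exchange, whose energy is the propanoyl member's reaction energy less the fluoro member's.

From electronic energy to free energy, 0.0 kcal/mol is the shift of the fluoro member's reaction energy and +0.2 kcal/mol that of the propanoyl member's; the difference was -2.8 kcal/mol and becomes -2.6 kcal/mol: a change of 0.2 kcal/mol.

From 106 reactions of this class 127 pairs were formed and counted: signs aside, the median is 0.3 kcal/mol for a reaction energy's shift and 0.4 kcal/mol for a difference's change, and 0.7 kcal/mol bounds the change in eight pairs out of ten; a lower member is named in electronic energy in 108 pairs; in free energy that member stays lower in 98, gives way in none, and the call is too close in 10; this pair was itself counted.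

On a further pair from this class, the difference in free energy can be put equal to the one in electronic energy, a rule that is off by 0.7 kcal/mol or less eight times out of ten; the lower member stays the lower in 98 of 108 pairs that can be ranked; here the difference is no steadier than a single reaction energy, whose median shift is 0.3 kcal/mol against 0.4 kcal/mol; what is measured is the change of the kind of energy, not the error of the harmonic treatment.

Carried over unchanged, this pair's difference would be off by 0.2 kcal/mol, within the 0.7 kcal/mol allowed; in electronic energy as in free energy, the lower reaction energy belongs to the propanoyl member.

How often such an estimate holds was counted on some computed cases of the class; for further cases it may hold less often.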